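Faced with `C(=C(C)C)Cc1c2OC(C)([C@@H](O)Cc2cc(/[CH:4]=[CH:7]/C(O)=O)c1)C.[CH:5]1=[CH:1][CH:3]=[CH:2]C1>>c12c(OC(C)(C)[C@@H](O)C2)c(CC=C(C)C)cc(c1)[C@@H:4]1[C@@H:7](C(O)=O)[C@@H:2]2C[C@H:5]1[CH:1]=[CH:3]2`, the forecaster thought that both new bonds should form in one step, though perhaps to different extents. The drawing shows a Diels-Alder reaction.

In the substrate the alkene joins C4 and C7: C4 carries the aryl ring and C7 the carboxylic acid group. The same benzene ring also bears a side chain with a dimethyl-substituted alkene and a fused six-membered ring that holds one oxygen atom. In cyclopentadiene C5 and C2 are the end carbons of the diene, and a methylene carbon joins them in the reactant and in the product. Two bonds form, C4-C5 and C7-C2. C4-C7, C5-C1 and C3-C2 each drop to a single bond, and C1-C3 becomes double.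

The forecaster was shown the drawings, the bonds that change, the method and what was asked, but no number. The forecaster reasoned that the carboxylic acid group should lower the acceptor orbital of the alkene and polarise it. It reasoned that C4 should then be the electrophilic end. That effect alone would make C4-C5 run ahead of C7-C2. The forecaster argued that the aryl ring should work partly against this. An electron-rich ring would donate into the alkene and weaken its acceptor character. The conjugation between ring and alkene would have to be partly given up at a pyramidalising C4. Benzylic stabilisation at C4 was thought to favour some advance at C7. The forecaster concluded that the transition state should be moderately asynchronous, with C4-C5 shorter than C7-C2. For the barrier, the forecaster judged cyclopentadiene to be a reactive, pre-planarised diene. It reasoned from a simple acrylic acid as the reference. The aryl group on C4 would raise the barrier through lost conjugation and the added substitution on the alkene. Dispersion attraction between the aryl group and the diene in the gas phase would offset part of that increase.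

Energies and geometries are those of OrbMol v2 (a neural network potential). The potential was trained to match ωB97M-V/def2-TZVPD. Energies and geometries both include a correction from a small network trained on like steps at the potential's target DFT level. Numbers mean gas-phase electronic energy, measured from the separate molecules. The equation as a whole carries a reaction energy that comes to -24.3 kcal/mol between the separated, relaxed molecules of both sides. Between its two sides stands a 13.6 kcal/mol barrier. The blind guess of 17.0 kcal/mol for the barrier lies 3.4 kcal/mol over the calculated value. One initial conformer lies behind the barrier.

GFN2-xTB provided both the charges and the Wiberg bond orders. The alkene bond carries a bond order of 1.40 for C4-C7 in the transition structure. The diene frame shows a bond order of 1.44 for C5-C1, a bond order of 1.41 for C1-C3 and a bond order of 1.46 for C3-C2. The two forming bonds carry a bond order of 0.36 for C4-C5 and a bond order of 0.30 for C7-C2. Between the two molecules, the cyclopentadiene has given up electron density at the transition state, and the substrate has taken up electron density at the saddle point.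

For scale, the computation finds C4-C5 measuring 1.57 Å in the path's last minimum and C7-C2 measuring 1.57 Å at the product end. Next comes C4-C5 measuring 2.13 Å at the saddle. The guess of 2.15 Å for C4-C5 is 0.02 Å longer than the calculated value. C7-C2 at the saddle, 2.24 Å, is longer than C4-C5, 2.13 Å. The blind forecast of 2.27 Å for C7-C2 in the transition state is 0.03 Å longer than the calculated value. The carbonyl group on the alkene lies under the diene (endo), and the other approach is not told here.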